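The reactant `C[C:4]1=[N:9][C:6](C)=[CH:2][CH:1]1C` is a five-membered ring that holds one nitrogen atom, N9. N9 is doubly bonded to C4 and singly bonded to C6. C4 and C6 each carry a methyl group, as does the saturated ring carbon C1, which also bears a hydrogen atom. C2 carries a hydrogen atom only and is drawn with a double bond to C6. The product `C[C-:4]=[N+:9]=[C:6](C)/[CH:2]=[CH:1]/C` is an open chain with a formal negative charge on C4 and a formal positive charge on N9.

Comparing the two drawings gives the changes. C1-C4 breaks, and this opens the ring. C1-C2 rises to a double bond, C6-C2 drops to a single bond, and C6-N9 rises to a double bond. N9 keeps its double bond to C4 and so ends doubly bonded to carbon on both sides. At the saddle point the reacting atoms form a ring of five atoms.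

How high is the barrier for cleaving a carbon-carbon bond while charges separate, and how much does the number move with the level of theory? On the convention, what follows is electronic energy at B3LYP-D3(BJ)/def2-SVP in the gas phase wherever nothing else is named, with each barrier counted from the minimum at the reactant end of the path. For the geometry's own level the calculation gives a barrier of 53.7 kcal/mol in electronic energy above the minimum at the reactant end of the path at B3LYP-D3(BJ)/def2-SVP in the gas phase, and the open-chain minimum lies at a reaction energy of 41.7 kcal/mol in electronic energy between the minima at the two ends of the path at B3LYP-D3(BJ)/def2-SVP in the gas phase. What does the dispersion term contribute? The calculation shows that at B3LYP-D3(BJ)/def2-SVP, in electronic energy, the D3(BJ) dispersion term moves the barrier, counted from the minimum at the reactant end of the path, by 0.7 kcal/mol, which counts as about the same; the functional taken alone gives a barrier of 53.1 kcal/mol in electronic energy above the minimum at the reactant end of the path at B3LYP/def2-SVP//B3LYP-D3(BJ)/def2-SVP in the gas phase. Next come the single points with the other functionals. The first of them gives a barrier of 59.8 kcal/mol in electronic energy above the minimum at the reactant end of the path at M06-2X/def2-TZVP//B3LYP-D3(BJ)/def2-SVP in the gas phase and a reaction energy of 47.5 kcal/mol in electronic energy between the minima at the two ends of the path at M06-2X/def2-TZVP//B3LYP-D3(BJ)/def2-SVP in the gas phase. In the calculation, going from B3LYP-D3(BJ)/def2-SVP to M06-2X/def2-TZVP//B3LYP-D3(BJ)/def2-SVP, in electronic energy in the gas phase, raises the barrier, counted from the minimum at the reactant end of the path, by 6.0 kcal/mol. The second gives a barrier of 60.7 kcal/mol in electronic energy above the minimum at the reactant end of the path at ωB97M-V/def2-TZVP//B3LYP-D3(BJ)/def2-SVP in the gas phase, beside a reaction energy of 51.3 kcal/mol in electronic energy between the minima at the two ends of the path at ωB97M-V/def2-TZVP//B3LYP-D3(BJ)/def2-SVP in the gas phase. As for the shift, going from B3LYP-D3(BJ)/def2-SVP to ωB97M-V/def2-TZVP//B3LYP-D3(BJ)/def2-SVP, in electronic energy in the gas phase, raises the barrier, counted from the minimum at the reactant end of the path, by 6.9 kcal/mol.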